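What the two paths share stands in their drawings, `c1ccc([C@H:3]([CH:1]=[CH2:9])[S:4][C:2]#[N:8])nc1>>c1ccc(/[CH:3]=[CH:1]\[CH2:9][N:8]=[C:2]=[S:4])nc1` for the Z-alkene and `c1ccc([C@@H:3]([CH:1]=[CH2:9])[S:4][C:2]#[N:8])nc1>>c1ccc(/[CH:3]=[CH:1]/[CH2:9][N:8]=[C:2]=[S:4])nc1` for the E-alkene. The two reactants are drawn as mirror images, but either enantiomer can take either path. In each reactant, C3 carries the pyridine ring, the sulfur atom S4 and the vinyl unit, in which C1 is joined to C3 and C9 is the methylene end. S4 is bonded to C2, the carbon of the cyano group, and N8 is the nitrogen of that group.

The bond changes as drawn are common to both paths. N8-C9 forms and S4-C3 breaks. The cyano nitrogen and the methylene end are thus the atoms that must meet, and the sulfur and the carbon bearing the pyridine ring are the atoms that must part. Along the chain, C3-C1 rises to a double bond and C1-C9 drops to a single bond. C2-S4 rises to a double bond, and N8-C2 goes from a triple bond as drawn to a double bond. In the product, S4 is bonded to C2 alone, while N8 stands between C2 and C9. The pyridine ring is drawn alike on both sides and stays on C3. On both paths, the reacting atoms form a ring of six atoms at the transition state: N8, C2, S4, C3, C1 and C9.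

With the bonds alike, the paths go by name. The Z-alkene has the pyridine ring and C9 on the same side of the double bond between C3 and C1; the E-alkene has them on opposite sides. The drawings leave two questions open at this fork. What barrier does each path have, and what reaction energy does each path have?

Energies now enter the discussion: what follows is electronic energy at ωB97M-V/def2-TZVP on geometries from B3LYP-D3(BJ)/def2-SVP in the gas phase wherever nothing else is named, with each barrier counted from the reactant at its lowest located minimum. In the calculation, going from the Z-alkene path to the E-alkene path lowers the barrier in electronic energy above the reactant at its lowest located minimum at ωB97M-V/def2-TZVP//B3LYP-D3(BJ)/def2-SVP in the gas phase by 2.6 kcal/mol, from 25.6 kcal/mol to 23.0 kcal/mol. On these barriers, the E-alkene path is favoured over the Z-alkene path, of the paths computed.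

The two products carry the same atoms in the same sequence and differ in the geometry of the alkene. Set side by side, the reaction energy in electronic energy between the reactant and the product, each at its lowest located minimum at ωB97M-V/def2-TZVP//B3LYP-D3(BJ)/def2-SVP in the gas phase on the Z-alkene path, -6.5 kcal/mol, is higher than that on the E-alkene path, -8.3 kcal/mol.

The transition states come next, and for them the bond orders are of Wiberg's kind, in the IAO basis and the charges are IAO charges, at B3LYP-D3(BJ)/def2-SVP. Where on each path does the saddle point stand? In the calculation, the transition state is central in both paths. Which of the two drawn bonds has come further on the Z-alkene path? Here, at the Z-alkene transition state, S4-C3 is further along than N8-C9. And on the E-alkene path? There, at the E-alkene transition state, S4-C3 is further along than N8-C9.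

Do the two saddle points part in the progress of these bonds, or in the charges on the four atoms that these bonds join? For these quantities, the two paths are about the same in the share of its change in bond order that N8-C9 has made, the share of its change in bond order that S4-C3 has made, the charge on N8, the charge on S4, the charge on C3 and the charge on C9, all at the transition state.

One further comparison remains for the reader to set beside the gap given above: the barrier in electronic energy above the reactant at its lowest located minimum at B3LYP-D3(BJ)/def2-SVP in the gas phase on the E-alkene path, 12.4 kcal/mol, is lower than that on the Z-alkene path, 14.2 kcal/mol.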